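Let us put the two molecules on the board and read them before anything else. One is `[CH:6]#[N+:9][O-:2]`: a three-atom chain in which C6 carries a hydrogen, N9 in the middle has the formal positive charge and O2 at the end the formal negative one. Its counterpart is `O=C1CCC[CH:4]=[C:5]1F`, a six-membered ring with a ketone. C5 sits directly next to the carbonyl carbon and bears the fluorine; C4 bears a hydrogen and is joined to the chain of methylene groups that runs round the ring.

The product is `O=C1CCC[C@H:4]2[O:2][N:9]=[CH:6][C@@:5]12F`. Reading it against the starting structures, two bonds form: C6-C5 forms and O2-C4 forms. The triple bond C6-N9 drops to a double bond, and C5-C4 drops to a single bond. So C6 ends up on the fluorine-bearing carbon and O2 on the carbon that bears the hydrogen, and the new ring shares the C5-C4 edge with the old one. At the saddle point the reacting atoms form a ring of five atoms.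

The geometries we have, the saddle point and the minima on both sides, were optimised at B3LYP-D3(BJ)/def2-SVP; every further level is a single point on those structures. What is open is this: how high is the barrier, and by how much does the number differ when we change the basis set, then the exchange-correlation recipe, then both?

We need a convention before any energy goes on the board: barriers are counted from the separated molecules; unless something else is named they are given in electronic energy, in the gas phase, at B3LYP-D3(BJ)/def2-SVP.

We take the shifts as the opening column, starting with the change of basis set alone. There, going from B3LYP-D3(BJ)/def2-SVP to B3LYP-D3(BJ)/6-31G(d)//B3LYP-D3(BJ)/def2-SVP, in electronic energy in the gas phase, lowers the barrier, counted from the separated molecules, by 2.0 kcal/mol. Next we keep the basis set of the geometry and change the other part of the name: going from B3LYP-D3(BJ)/def2-SVP to PBE0-D3(BJ)/def2-SVP//B3LYP-D3(BJ)/def2-SVP, in electronic energy in the gas phase, moves the barrier, counted from the separated molecules, by 0.0 kcal/mol, which counts as about the same. Then comes the triple-zeta single point, where going from B3LYP-D3(BJ)/def2-SVP to PBE0-D3(BJ)/def2-TZVP//B3LYP-D3(BJ)/def2-SVP, in electronic energy in the gas phase, raises the barrier, counted from the separated molecules, by 1.5 kcal/mol.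

Now the barriers themselves, in the same order of levels. In our colleagues' calculation, with the saddle point and the minima on both sides kept as optimised at B3LYP-D3(BJ)/def2-SVP, the barrier in electronic energy above the separated molecules in the gas phase comes to 10.7 kcal/mol at B3LYP-D3(BJ)/def2-SVP, 8.7 kcal/mol at B3LYP-D3(BJ)/6-31G(d), 10.7 kcal/mol at PBE0-D3(BJ)/def2-SVP and 12.2 kcal/mol at PBE0-D3(BJ)/def2-TZVP.

The reaction energies get a corner of their own. The geometry's own level yields a reaction energy in electronic energy between the separate, relaxed molecules of the two sides at B3LYP-D3(BJ)/def2-SVP in the gas phase that comes to -36.8 kcal/mol. The second entry is a reaction energy in electronic energy between the separate, relaxed molecules of the two sides at B3LYP-D3(BJ)/6-31G(d)//B3LYP-D3(BJ)/def2-SVP in the gas phase that comes to -41.4 kcal/mol. Beneath it we write a reaction energy in electronic energy between the separate, relaxed molecules of the two sides at PBE0-D3(BJ)/def2-SVP//B3LYP-D3(BJ)/def2-SVP in the gas phase that comes to -43.1 kcal/mol. The closing line of the corner is a reaction energy in electronic energy between the separate, relaxed molecules of the two sides at PBE0-D3(BJ)/def2-TZVP//B3LYP-D3(BJ)/def2-SVP in the gas phase that comes to -41.1 kcal/mol.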